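`C[C@H]1C[C@@H:6]2[CH:1]=[N:4][C@@:9]1(C)[N:8]=[N:3]2>>C[C@H]1C[CH:6]=[CH:1][N:4]=[C:9]1C.[N:3]#[N:8]`

`C[C@:9]12[C@@H](C(N)=O)C[C@H:6]([CH:1]=[N:4]1)[N:3]=[N:8]2>>C[C:9]1=[N:4][CH:1]=[CH:6]C[C@@H]1C(N)=O.[N:3]#[N:8]`

Read from left to right, both reactions drawn here are of one class: each is a retro-Diels-Alder loss of dinitrogen from the bridged adduct of an azine and an alkene or allene.

One group is swapped between the two starting materials: the methyl member has a methyl group on a ring carbon, and the carbamoyl member has a carbamoyl group on that same carbon. The rest of the drawings is shared, including the second methyl group, the one on C9. Each molecule is a bridged bicycle with bridgehead carbons C6 and C9. Three bridges of two atoms each run between them: C1 and N4, joined by a double bond; N3 and N8, joined by a double bond; and a two-carbon bridge made of a ring methylene on the C6 side and the substituted ring carbon on the C9 side. That substituted carbon bears the swapped group and is bonded directly to C9, so the group sits next to an atom that loses a bond, and on neither end of a bond that breaks. In both members C9-N8 and N3-C6 break, and no new bond forms between atoms that were apart. N3 and N8 leave as dinitrogen. C9-N4 rises to a double bond, C1-N4 drops to a single bond, C6-C1 rises to a double bond, and N3-N8 rises to a triple bond. The other product of each member is a six-membered ring holding N4, with the methyl group still on C9 and the swapped group still on its neighbouring carbon.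

Two barriers that lie 1.0 kcal/mol or less apart count as too close to call; for either member a barrier is the height above the reactant at its lowest located minimum; the kind of energy and the medium stay the same throughout: electronic energy, in the gas phase; each structure is the one optimised at B3LYP-D3(BJ)/def2-SVP, whatever the level of its energy.

The barriers at B3LYP-D3(BJ)/def2-SVP are 7.1 kcal/mol for the methyl member and 8.3 kcal/mol for the carbamoyl member; the gap is 1.2 kcal/mol, and the lower barrier is the methyl member's.

At B3LYP-D3(BJ)/def2-TZVP the barrier is 5.9 kcal/mol for the methyl member and 7.0 kcal/mol for the carbamoyl member; the gap is 1.1 kcal/mol, and the lower barrier is the methyl member's.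

Going from B3LYP-D3(BJ)/def2-SVP to B3LYP-D3(BJ)/def2-TZVP, the barrier of the methyl member moves by -1.2 kcal/mol, that of the carbamoyl member by -1.3 kcal/mol; taken as the carbamoyl member's barrier less the methyl member's, the gap is +1.2 kcal/mol at B3LYP-D3(BJ)/def2-SVP and +1.1 kcal/mol at B3LYP-D3(BJ)/def2-TZVP, a move of 0.1 kcal/mol.

Taking the counted pairs of the class together, 416 pairs of 385 reactions, a barrier's move has a median size of 1.3 kcal/mol, a gap's move one of 0.1 kcal/mol, and eight of ten gaps move by no more than 0.3 kcal/mol; of the 71 pairs whose gap is called at B3LYP-D3(BJ)/def2-SVP, the order at B3LYP-D3(BJ)/def2-TZVP is the same in 55, the reverse in none and too close to call in 16; this pair is one of those counted.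

With a further pair of the class in view, carry the gap over from B3LYP-D3(BJ)/def2-SVP to B3LYP-D3(BJ)/def2-TZVP unchanged and allow 0.3 kcal/mol, which covers eight cases of ten; against a gap's 0.1 kcal/mol, a barrier's own median move is 1.3 kcal/mol: twice as much or more; these numbers leave aside how near either level comes to the truth.

This pair's own move of the gap, 0.1 kcal/mol, lies within the 0.3 kcal/mol that covers eight cases of ten; the order of the two holds, with the methyl member the lower at B3LYP-D3(BJ)/def2-SVP as at B3LYP-D3(BJ)/def2-TZVP.

How often such an estimate holds was counted on some computed cases of the class; for further cases it may hold less often.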